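Start with the groups around the reacting atoms in the drawing: `C/[N:8]=[C:6](\C(F)(F)F)[O:9][c:2]1ccc(-c2ccoc2)cc1>>C[N:8]([C:6](C(F)(F)F)=[O:9])[c:2]1ccc(-c2ccoc2)cc1`. As drawn, from left to right, this step is a Chapman rearrangement. The molecule on the left is an aryl imidate. C6, the carbon between N8 and O9, carries a trifluoromethyl group, with a double bond to N8 and a single bond to O9. N8 has a methyl group as its other partner and bears no hydrogen. O9 bridges C6 and C2, and C2 is a carbon of a benzene ring. The benzene ring has one other substituent, at the para position. That substituent is a five-membered furan ring, joined through a ring carbon that has no bond to the furan oxygen. The molecule on the right is an isomer of the one on the left, an amide with a trifluoroacetyl group on nitrogen. In it, N8 has three carbon partners: the methyl carbon, the aryl carbon C2 and the carbonyl carbon C6. O9 is the carbonyl oxygen and has no bond to the ring. Between the two sides, C2 passes from O9 to N8: C2-O9 breaks and C2-N8 forms. In the same step, C6-N8 drops to a single bond and O9-C6 rises to a double bond. The barriers told here are electronic energies, all at B3LYP-D3(BJ)/def2-SVP; the geometries are those optimised in the gas phase, and a solvent model enters by single-point energies on them; the zero of every barrier is the reactant at its lowest located minimum. This step's barrier stands at 43.9 kcal/mol in the gas phase and at 41.9 kcal/mol in a conductor-like polarizable continuum model of acetonitrile: the change of medium shifts the barrier by -2.0 kcal/mol. Taking the 151 counted steps of the class together, the same change of medium shifts the barrier by -2.1 kcal/mol in the median, and by -3.5 kcal/mol to -1.1 kcal/mol in eight of ten; this step is one of the counted; it lies within that span. If a further step of this class is in question, the estimate of the barrier in the conductor-like model of acetonitrile is the value in the gas phase less 2.1 kcal/mol; the margin on that is 1.4 kcal/mol (so far does the span reach from its median); the margin tells how well the one medium's barrier can stand in for the other's, nothing on the continuum model's accuracy; the margin of this class is larger than half of its median shift (1.4 kcal/mol against 2.1 kcal/mol): in eight of ten counted steps the barrier shifts the same way, by -3.5 kcal/mol at one end and -1.1 kcal/mol at the other. For the step at hand, 43.9 kcal/mol less 2.1 kcal/mol gives 41.8 kcal/mol; in the conductor-like model of acetonitrile the calculation finds 41.9 kcal/mol; the gap, 0.1 kcal/mol, lies inside the margin; had nothing been taken off, 2.0 kcal/mol would lie between the two.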